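A: On seeing `O=C(c1cc(c(cc1)Cl)Cl)N[C@@H]1[C@@H](CCCC1)N(C[CH:2]=[CH2:1])C.[N+:9](#[C:6]c1ccc(cc1)F)[O-:7]>>c1c(ccc([C:6]2=[N:9][O:7][C@H:2](CN([C@H]3[C@@H](NC(c4ccc(c(c4)Cl)Cl)=O)CCCC3)C)[CH2:1]2)c1)F`, the forecaster thought that both new bonds should form in one concerted step.

B: Read the drawing for me.

A: The reaction is a cycloaddition of a nitrile oxide to a terminal alkene. In the substrate C1 is the terminal alkene carbon and C2 is its neighbour, which carries the methylene group on the amine nitrogen. In the nitrile oxide C6 bears the fluorophenyl ring, and N9 stands between C6 and O7. C1-C6 forms and C2-O7 forms, while C1-C2 turns into a single bond and C6-N9 drops from a triple to a double bond. The product holds a five-membered ring.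

B: What did the forecaster have to go on?

A: The forecaster was shown the drawings, the changing bonds, the method and what was asked, and no number.

B: How did it reason about the barrier?

A: The forecaster judged the alkene essentially unactivated. It expected the amine side chain to change the intrinsic barrier only slightly. The forecaster reasoned that bending the linear dipole should cost much of the activation energy. It argued that early orbital interaction should repay this distortion only in part.

B: Anything pulling the other way?

A: The forecaster expected the two partners to be fairly well bound to each other. It reasoned that the large substrate should offer contact and that the amide hydrogen could interact with the dipole oxygen. The forecaster expected only part of this stabilisation to persist at the saddle point, so it concluded that the barrier would be raised.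

B: And the geometry of that transition state?

A: The forecaster pictured it as early and asynchronous. It reasoned that carbon-carbon bonding should be further along because C1 should be accessible and C6 should have a large frontier orbital coefficient. The forecaster reasoned that C2-O7 should be the longer contact because the oxygen would approach the substituted carbon.

B: Now the calculation. What does the step cost?

A: Behind both energies and geometries stands OrbMol v2, which is a neural network potential. The potential was built to copy ωB97M-V/def2-TZVPD. A small network taught on similar steps at the potential's target DFT level corrected both geometries and energies. For the energies, the zero is the complex of both partners, with gas-phase electronic energy. The computation shows a 16.8 kcal/mol barrier. The blind guess of 16.0 kcal/mol for the barrier came out 0.8 kcal/mol too low. The barrier counts from a single conformer and arrangement of the partners, and a lower one is not ruled out.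

B: And the balance of the whole step?

A: This step carries a -46.1 kcal/mol reaction energy, from start to end of the path.

B: What do the new bonds look like in the product?

A: The product has C1-C6 at 1.51 Å at the product end and C2-O7 at 1.44 Å in the path's last minimum.

B: And the bonding at the transition state?

A: For that question, GFN2-xTB supplied charges and Wiberg bond orders. The two new contacts show a C1-C6 bond order of 0.27 at the saddle and a C2-O7 bond order of 0.19. The bonds inside the partners show a C1-C2 bond order of 1.68, a C6-N9 bond order of 2.06 and an N9-O7 bond order of 1.37.

B: And the distances there?

A: The optimised structure has C1-C6 of length 2.18 Å at the transition state. The forecast of 2.24 Å for C1-C6 lay 0.06 Å too long. Across the carbon-oxygen contact it has a C2-O7 separation of 2.28 Å at the transition state. The guess of 2.44 Å for C2-O7 proved 0.16 Å too long.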